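Look first at what sits on the atoms that matter, and keep the whole reaction in front of you: `N#Cc1ccc([C:9](=[O:6])[N-:4][N+:7]#[C:2]c2ccccc2)cc1>>N#Cc1ccc(-[c:9]2[o:6][c:2](-c3ccccc3)[n:7][n:4]2)cc1`. At one end of the chain stands C9, a carbonyl carbon. It carries O6 as its double-bonded oxygen, and it also carries a benzene ring with a cyano group at the opposite ring position. Next to C9 comes N4, drawn with a formal negative charge, and N4 has no substituent beyond its neighbour N7. N7 has a formal positive charge and a triple bond to C2. C2 carries a plain phenyl ring. So each end of the chain has a six-membered ring, one with a cyano group and one bare.

What does the product look like? Both six-membered rings are still there, the cyano group is untouched, and a new five-membered ring links them. Which atoms make up that ring? Walk from O6 to C9, on to N4, N7 and C2, and back to O6. You met every one of these atoms in the reactant, joined in the same sequence, and nothing enters or leaves, so reactant and product are isomers. The one new connection is C2-O6, and that bond closes the ring. The two formal charges of the reactant are gone from the product as drawn.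

What about the other bonds around the ring? C9-O6 is drawn double on the left and as a ring bond on the right. N4-C9 is drawn single on the left and as a ring bond on the right. C2-N7 is drawn triple on the left and as a ring bond on the right. How high, then, is the saddle point between these two structures?

Energies are electronic, at B3LYP-D3(BJ)/def2-SVP; the barrier is counted from the minimum at the reactant end of the path; each number in a solvent rests on single points at the gas-phase geometries and is set against the gas phase; 0.5 kcal/mol or less counts as about the same. For the closure at C2-O6, the calculation finds a barrier of 6.8 kcal/mol in the gas phase. In acetonitrile the conductor-like model raises the barrier by 1.6 kcal/mol and SMD raises it by 1.8 kcal/mol. In toluene the conductor-like model raises the barrier by 0.9 kcal/mol and SMD raises it by 1.5 kcal/mol. Acetonitrile leaves the barrier 0.7 kcal/mol above where toluene leaves it, both in the conductor-like model. The charges are IAO charges. The labelled atoms are C9 the carbonyl carbon, O6 its oxygen, N4 and N7 the two nitrogens of the chain, and C2 the carbon bearing the phenyl ring; C2-O6 forms, N4-C9 gains double-bond character, and C2-N7 and C9-O6 fall in bond order. Signs aside, the labelled atoms bear about as much charge at the transition state as at the reactant end of the path. Take 100 steps computed alike whose labelled atoms bear about as much charge, signs aside, at the transition state: acetonitrile in the conductor-like model lowers the barrier in 46 of them, leaves it about the same in 36 and raises it in 18; this step is among the 18 with the higher barrier; in SMD acetonitrile raises this step's barrier.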